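Start with the groups in `Clc1ccc([N:3]=[N+:2]=[N-:5])cc1.C[C:4](C)=[CH:6][N+](=O)[O-]>>C[C:4]1(C)[N:5]=[N:2][N:3](c2ccc(Cl)cc2)[C@H:6]1[N+](=O)[O-]`. N3 carries the para-chlorophenyl ring, and the azide chain runs from N3 through N2 to the bare terminal N5. In the alkene, C6 carries the nitro group and one hydrogen, while C4 carries two methyl groups. Two bonds form, N3-C6 and N5-C4, and C6-C4 and N2-N3 each drop to a single bond. The product is a five-membered ring of three nitrogens and two carbons.

As drawn, from left to right, this step is a 1,3-dipolar cycloaddition of an azide to an alkene.

From the structures one would expect the nitro group to pull down the alkene's empty orbital and speed the addition. The forecaster reasoned that the two methyl groups on C4 would push the barrier back up. The barrier was expected to come from the balance of those two effects. The forecaster reasoned that trading two pi bonds for two new single bonds should release energy, and mistakenly held that the azide's lost stabilisation, in fact an energy cost, should add to the release. The lost conjugation between the alkene and the nitro group should claw part of that back.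

Before any energy: unless something else is named, an energy here is an electronic energy at ωB97M-V/def2-TZVP on geometries from B3LYP-D3(BJ)/def2-SVP in the gas phase and a barrier is counted from the separated molecules. The calculation gives a barrier of 20.1 kcal/mol at ωB97M-V/def2-TZVP//B3LYP-D3(BJ)/def2-SVP in the gas phase, in electronic energy, above the separated molecules. The blind forecast of 21.0 kcal/mol for the barrier in electronic energy above the separated molecules at ωB97M-V/def2-TZVP//B3LYP-D3(BJ)/def2-SVP in the gas phase lies 0.9 kcal/mol over the calculated value and counts as a hit.

Now the starting point of the count. The same saddle point has a second value, taken from the minimum where the two partners sit together. That second count yields a barrier of 25.7 kcal/mol at ωB97M-V/def2-TZVP//B3LYP-D3(BJ)/def2-SVP in the gas phase, in electronic energy, above the complex of the two partners. The distance between the two zeros is worth noting at the geometry's own level too. Counted from the complex of the two partners the barrier in electronic energy at B3LYP-D3(BJ)/def2-SVP in the gas phase is 8.0 kcal/mol higher than counted from the separated molecules. The depth of the complex is no sharp number here: in a double-zeta basis close partners borrow each other's basis functions, and that lowers both the complex and the transition state by a few kcal/mol against the separated molecules.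

Next comes the method, with the structures held fixed. The barrier in electronic energy above the separated molecules in the gas phase, always with the saddle point and the minima on both sides as optimised at B3LYP-D3(BJ)/def2-SVP, comes to 14.0 kcal/mol at B3LYP-D3(BJ)/def2-SVP, 17.2 kcal/mol at M06-2X/6-31G(d), 17.9 kcal/mol at PBE0-D3(BJ)/def2-TZVP and 20.1 kcal/mol at ωB97M-V/def2-TZVP. Each level's shift is worth having on its own. Set against B3LYP-D3(BJ)/def2-SVP, M06-2X/6-31G(d)//B3LYP-D3(BJ)/def2-SVP raises the barrier, counted from the separated molecules, by 3.2 kcal/mol; both barriers are in electronic energy in the gas phase. Next, set against B3LYP-D3(BJ)/def2-SVP, PBE0-D3(BJ)/def2-TZVP//B3LYP-D3(BJ)/def2-SVP raises the barrier, counted from the separated molecules, by 3.9 kcal/mol; both barriers are in electronic energy in the gas phase.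

Last, where the step leads. The step has a -33.4 kcal/mol reaction energy at ωB97M-V/def2-TZVP//B3LYP-D3(BJ)/def2-SVP in the gas phase, in electronic energy, between the separate, relaxed molecules of the two sides. The blind forecast of -26.0 kcal/mol for the reaction energy in electronic energy between the separate, relaxed molecules of the two sides at ωB97M-V/def2-TZVP//B3LYP-D3(BJ)/def2-SVP in the gas phase lies 7.4 kcal/mol over the calculated value. The path has a -27.9 kcal/mol reaction energy at ωB97M-V/def2-TZVP//B3LYP-D3(BJ)/def2-SVP in the gas phase, in electronic energy, between the minima at the two ends of the path. The same path shows a -20.8 kcal/mol reaction energy at B3LYP-D3(BJ)/def2-SVP in the gas phase, in electronic energy, between the minima at the two ends of the path.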